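The bonds to make and the bonds to break can all be read off the labels: `C=CC[N+:6](=[CH2:3])[O-:4].CC(=O)[C:1]#[CH:8]>>C=CC[N:6]1[CH2:3][C:1](C(C)=O)=[CH:8][O:4]1`. As drawn, from left to right, this step is a 1,3-dipolar cycloaddition of a nitrone to an alkyne.

On the left stand two molecules. The nitrone `C=CC[N+:6](=[CH2:3])[O-:4]` has a nitrogen, N6, with a formal plus charge; N6 holds a methylene carbon, C3, by a double bond, and an oxygen, O4, with a formal minus charge, by a single bond, and it also carries an allyl group. The alkyne `[CH:8]#[C:1]C(C)=O` is a methyl ketone: its acetyl group sits on C1, and C1 is triply bonded to C8, the end of the chain, which carries one hydrogen. On the right stands one neutral molecule, `C=CC[N:6]1[CH2:3][C:1](C(C)=O)=[CH:8][O:4]1`, with a five-membered ring running N6, C3, C1, C8, O4 and back to N6. The new bonds are C3-C1 and O4-C8. No bond is lost outright: C3-N6 drops to a single bond, and C1-C8, triple on the left, is a double bond on the right. The formal charges on N6 and O4 are gone. In the ring, the acetyl group stands on C1, and C8 carries its hydrogen and O4. N6 now has three single bonds, to C3, to O4 and to the allyl group.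

Only the level of the energy changes: the geometries are those of B3LYP-D3(BJ)/def2-SVP; reaction energies are differences between the separate, relaxed molecules of the two sides; all energies are electronic energies in the gas phase. The reaction energy of this step is -52.6 kcal/mol at B3LYP/def2-SVP, -59.4 kcal/mol at B3LYP-D3(BJ)/def2-SVP, a shift of -6.8 kcal/mol. Within the class, over 416 counted steps, shifts run from -8.7 kcal/mol to -5.4 kcal/mol in eight cases of ten, with a median of -6.9 kcal/mol; among those counted, this step lies inside that span. On a further step of the class, take 6.9 kcal/mol off the value at B3LYP/def2-SVP, and the result estimates its reaction energy at B3LYP-D3(BJ)/def2-SVP, allowing 1.8 kcal/mol, as far as that span reaches from the median; what the margin covers is the shift's spread among the counted steps, not the error of either level. This step by the rule: -52.6 kcal/mol less 6.9 kcal/mol comes to -59.5 kcal/mol, against -59.4 kcal/mol at B3LYP-D3(BJ)/def2-SVP, 0.1 kcal/mol away, inside the margin.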